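Question: when `CCC#[N+][N-]C` meets `C#CC(C)C`, which bonds can form, what barrier does each way of joining the two molecules have, and what sets the two transition states apart?

Both paths share their starting structures, `CC[C:4]#[N+:2][N-:1]C` and `CC(C)[C:7]#[CH:9]`. The ethyl group stands on C4, which is triply bonded to N2. N2 carries the positive formal charge and is bonded to N1, which carries the negative formal charge and the methyl group. In the alkyne, the isopropyl group stands on C7, which is triply bonded to C9, and C9 carries a hydrogen. Both paths also share their outline: C4 and N1 each take a new bond to an alkyne carbon, and each product is drawn with a ring of five atoms. C4-N2 and C7-C9 are drawn as triple bonds at the start and as ring bonds at the end. N1 keeps its methyl group, C4 its ethyl group and C7 its isopropyl group on either path.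

The fork lies in which alkyne carbon goes to which end. On the substituted carbon at carbon path, drawn as `CC[C:4]#[N+:2][N-:1]C.CC(C)[C:7]#[CH:9]>>CC[c:4]1[n:2][n:1](C)[cH:9][c:7]1C(C)C`, C4-C7 and N1-C9 form. The product is `CC[c:4]1[n:2][n:1](C)[cH:9][c:7]1C(C)C`, where C4 and C7 are ring neighbours, the ethyl and isopropyl groups stand on adjacent ring atoms, and C9 lies between C7 and N1. On the substituted carbon at nitrogen path, drawn as `CC[C:4]#[N+:2][N-:1]C.CC(C)[C:7]#[CH:9]>>CC[c:4]1[n:2][n:1](C)[c:7](C(C)C)[cH:9]1`, C4-C9 and N1-C7 form. The product is `CC[c:4]1[cH:9][c:7](C(C)C)[n:1](C)[n:2]1`, where N1 and C7 are ring neighbours, the methyl and isopropyl groups stand on adjacent ring atoms, and C9 lies between C7 and C4. The two paths have no new bond in common. Their names say where C7, the substituted carbon, ends up bonded: to the carbon C4 or to the nitrogen N1.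

Bond orders are Wiberg bond orders in the IAO basis, at B3LYP-D3(BJ)/def2-SVP. Three questions are open. How far have the new bonds come at each transition state? What barrier does each path have? Can the two barriers be told apart?

Start with the substituted carbon at carbon path, where the distances to watch are those of the two new bonds. The optimised saddle point has lengths of 2.37 Å for C4-C7 and 2.41 Å for N1-C9 at the transition state of the substituted carbon at carbon path. The same two bonds can be followed through their orders: the two forming bonds have made 15% of their change in bond order on average. Does one of them run in front? At the transition state of the substituted carbon at carbon path, C4-C7 and N1-C9 are about equally far along.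

Turn now to the substituted carbon at nitrogen path, with C4 bonding to C9 and N1 to C7. At this transition state the reacting atoms form a ring of five atoms. The optimised saddle point has lengths of 2.33 Å for C4-C9 and 2.51 Å for N1-C7 at the transition state of the substituted carbon at nitrogen path. Through the bond orders, the two forming bonds have made 15% of their change in bond order on average. Does one of the two run in front here? At the transition state of the substituted carbon at nitrogen path, C4-C9 and N1-C7 are about equally far along.

Next come the barriers. Energies are given in electronic energy at ωB97M-V/def2-TZVP//B3LYP-D3(BJ)/def2-SVP in the gas phase and a barrier is counted from the separated molecules, unless something else is named. In the calculation, the barrier in electronic energy above the separated molecules at ωB97M-V/def2-TZVP//B3LYP-D3(BJ)/def2-SVP in the gas phase on the substituted carbon at nitrogen path, 7.2 kcal/mol, and that on the substituted carbon at carbon path, 8.0 kcal/mol, are about the same. Stated as a gap, the barrier in electronic energy above the separated molecules at ωB97M-V/def2-TZVP//B3LYP-D3(BJ)/def2-SVP in the gas phase of the substituted carbon at carbon path and that of the substituted carbon at nitrogen path lie 0.8 kcal/mol apart, which counts as about the same. The verdict on the two paths is this: the substituted carbon at nitrogen path and the substituted carbon at carbon path lie too close to name a winner.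

What sets the transition states apart? Begin with the progress of the forming bonds: the mean share of their change in bond order that the two forming bonds have made at the transition state of the substituted carbon at nitrogen path, 15%, and that at the transition state of the substituted carbon at carbon path, 15%, are about the same. Where do the saddle points stand along their paths? The transition state is early in both paths. How evenly do the two new bonds advance on each path? The synchronicity at the transition state of the substituted carbon at carbon path, 0.95, is larger than that at the transition state of the substituted carbon at nitrogen path, 0.89.

What of the two products? The reaction energy in electronic energy between the separate, relaxed molecules of the two sides at ωB97M-V/def2-TZVP//B3LYP-D3(BJ)/def2-SVP in the gas phase on the substituted carbon at nitrogen path, -112.4 kcal/mol, is lower than that on the substituted carbon at carbon path, -111.2 kcal/mol.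

One further comparison takes up the barriers once more: the barrier in electronic energy above the separated molecules at B3LYP-D3(BJ)/def2-SVP in the gas phase on the substituted carbon at nitrogen path, 3.6 kcal/mol, is lower than that on the substituted carbon at carbon path, 4.7 kcal/mol.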